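What would somebody see first in `C[C:7]1=[C:8](C)[N:6](N)[CH2:4]O1>>C[C:7]1(/[C:8](C)=[N:6]/N)O[CH2:4]1`? The forecaster pictured a saturated carbon shifting from one terminus of an enamine unit to the other. It reasoned that the five-membered ring would contract to a three-membered one and that the ring nitrogen would become the nitrogen of a hydrazone.

Which bonds change between the drawn structures? In the reactant `C[C:7]1=[C:8](C)[N:6](N)[CH2:4]O1` the methylene carbon C4 is bonded to N6 and to the ring oxygen. In the product `C[C:7]1(/[C:8](C)=[N:6]/N)O[CH2:4]1` it is bonded to C7 and to the same oxygen. C4-C7 forms and C4-N6 breaks. N6-C8 rises to a double bond, and C7-C8 drops to a single bond. The four reacting atoms C4, N6, C8 and C7 make a ring of four at the transition state.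

How high should the barrier be? The forecaster mistakenly treated C4, which also bears the ring oxygen, as a migrating carbon with only hydrogens, and argued that such a carbon could not overlap well with both termini at once. It reasoned that the methyl groups and the amino group would help only slightly, and that closing the small ring while tethered through the oxygen would keep the barrier high. It expected a value in the range of near-forbidden shifts of this kind.

Where should the saddle point lie, and how long should the partial bonds be? The forecaster thought that the new carbon-nitrogen double bond would be paid for by the small ring, so that the two sides should differ only slightly in energy. From that it expected a central transition state. It guessed that both partial bonds to C4 would be stretched, with the forming one slightly the longer of the two.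

What does the geometry of the saddle point look like? The calculation gives 1.98 Å for C4-C7 and 2.42 Å for C4-N6 at the transition state.

How far has each bond changed there? For what comes next, bond orders are Wiberg bond orders in the IAO basis and charges are IAO charges, at B3LYP-D3(BJ)/def2-SVP on the data set's geometries. The calculation gives a bond order of 0.49 for C4-C7 at the transition state and a bond order of 0.23 for C4-N6. On the share of each: C4-C7 has made 51% of its change in bond order, and C4-N6 has made 79% of its change in bond order. On the two side by side: at the transition state, C4-C7 is less advanced than C4-N6. The two bonds of the enamine unit show a bond order of 1.59 for N6-C8 at the transition state and a bond order of 1.23 for C7-C8.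

How are the energies counted? Throughout, barriers are counted from the reactant as the data set optimised it on its own; unless something else is named they are given in electronic energy, in the gas phase, at B3LYP-D3/TZVP. The energies are the RGD1 data set's own, at B3LYP-D3/TZVP; the set assigned the saddle point to this reaction with a trained classifier and reports no path followed from it at a DFT level; bond orders and charges are ours, at B3LYP-D3(BJ)/def2-SVP on the data set's geometries.

How high is the saddle point? The calculation gives a 58.1 kcal/mol barrier in electronic energy at B3LYP-D3/TZVP in the gas phase (above the reactant as the data set optimised it on its own). Between the two sides it gives a reaction energy of 5.4 kcal/mol in electronic energy at B3LYP-D3/TZVP in the gas phase (between the molecules of the two sides, each as the data set optimised it on its own). For the way back it gives a 52.7 kcal/mol reverse barrier in electronic energy at B3LYP-D3/TZVP in the gas phase (above the product as the data set optimised it on its own).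

What became of the forecast, item by item? On the barrier: the blind forecast of 45.0 kcal/mol for the barrier in electronic energy at B3LYP-D3/TZVP in the gas phase (above the reactant as the data set optimised it on its own) lies 13.1 kcal/mol under the calculated value. On the forming bond: the blind forecast of 2.10 Å for C4-C7 at the transition state is 0.12 Å longer than the calculated value and counts as a hit. On the breaking bond: the forecast of 2.00 Å for C4-N6 is 0.42 Å shorter than the calculated value. On the position of the saddle point: the blind forecast that the transition state would be central does not hold: the saddle point is late.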